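What sits on the atoms that will react? The ring of `C[C@H:2]1[CH:8]=[C:1](c2cccc(F)c2)[CH2:9][C:3]1=[O:7]` has five members: C2, C8, C1, C9 and C3. C3 carries the carbonyl oxygen O7 and is joined to two neighbours. One is C2, which bears a methyl group; the other is C9, a methylene carbon. C1 bears a phenyl ring with a fluorine on it, and a double bond joins C1 to C8. Written with its labels, the step is `C[C@H:2]1[CH:8]=[C:1](c2cccc(F)c2)[CH2:9][C:3]1=[O:7]>>C/[CH:2]=[CH:8]/[C:1](c1cccc(F)c1)=[CH2:9].[C-:3]#[O+:7]`.

As drawn, from left to right, this step is a cheletropic loss of carbon monoxide from a cyclic ketone to a diene.

Which bonds have to change? C2-C3 and C9-C3 break. C2-C8 and C1-C9 each rise to a double bond, and C8-C1 drops to a single bond. C3 leaves with O7 as carbon monoxide.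

What should that cost? The forecaster reasoned that both bonds to C3 would break in one event. The forecaster argued that much sigma bonding would be lost before the diene conjugation and the triple bond of carbon monoxide could form. That loss was expected to set the climb. The aryl group on C1 was thought to ease it by delocalising charge at C9, but that premise is mistaken: C1 is the middle carbon of an allyl unit, so such a charge would spread to C8, not into the aryl group. The forecaster thought that opening the ring would repay too little of the lost bonding. The forecaster concluded that the reaction should end uphill in electronic energy, and that the conjugated aryl diene should soften that.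

Before a height can be tested, its terms have to be fixed. One convention comes first: the level is ωB97M-V/def2-TZVP//B3LYP-D3(BJ)/def2-SVP in the gas phase and the energies are given in electronic energy, unless something else is named; a barrier is counted from the reactant at its lowest located minimum.

So how high is the saddle point? The calculation arrives at a 54.9 kcal/mol barrier in electronic energy above the reactant at its lowest located minimum at ωB97M-V/def2-TZVP//B3LYP-D3(BJ)/def2-SVP in the gas phase. On the height of the climb: the blind forecast of 49.0 kcal/mol for the barrier in electronic energy above the reactant at its lowest located minimum at ωB97M-V/def2-TZVP//B3LYP-D3(BJ)/def2-SVP in the gas phase lies 5.9 kcal/mol under the calculated value.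

Does the figure depend on where the count begins? The minimum at the end of the path offers a second starting point, and from there the climb comes to a 54.8 kcal/mol barrier in electronic energy above the minimum at the reactant end of the path at ωB97M-V/def2-TZVP//B3LYP-D3(BJ)/def2-SVP in the gas phase.

Is the figure tied to one method? That has to be checked on unchanged structures. Keeping the structures of the saddle point and of the minima on both sides as B3LYP-D3(BJ)/def2-SVP gave them, the barrier in electronic energy above the reactant at its lowest located minimum in the gas phase is 52.9 kcal/mol at B3LYP-D3(BJ)/def2-SVP, 59.6 kcal/mol at PBE0-D3(BJ)/def2-SVP, 57.2 kcal/mol at ωB97X-D/6-311+G(d,p), 56.9 kcal/mol at ωB97X-D/def2-TZVP and 54.9 kcal/mol at ωB97M-V/def2-TZVP.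

How large is each shift against the level that supplied the geometries? Set against B3LYP-D3(BJ)/def2-SVP, PBE0-D3(BJ)/def2-SVP//B3LYP-D3(BJ)/def2-SVP raises the barrier, counted from the reactant at its lowest located minimum, by 6.6 kcal/mol, both in electronic energy in the gas phase. Likewise, set against B3LYP-D3(BJ)/def2-SVP, ωB97X-D/6-311+G(d,p)//B3LYP-D3(BJ)/def2-SVP raises the barrier, counted from the reactant at its lowest located minimum, by 4.2 kcal/mol, both in electronic energy in the gas phase. Finally, set against B3LYP-D3(BJ)/def2-SVP, ωB97X-D/def2-TZVP//B3LYP-D3(BJ)/def2-SVP raises the barrier, counted from the reactant at its lowest located minimum, by 3.9 kcal/mol, both in electronic energy in the gas phase.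

Where does the step lead? The path ends at a 24.3 kcal/mol reaction energy in electronic energy between the minima at the two ends of the path at ωB97M-V/def2-TZVP//B3LYP-D3(BJ)/def2-SVP in the gas phase. The same path shows a 29.2 kcal/mol reaction energy in electronic energy between the minima at the two ends of the path at B3LYP-D3(BJ)/def2-SVP in the gas phase. The separated products give a 24.8 kcal/mol reaction energy in electronic energy between the separate, relaxed molecules of the two sides at ωB97M-V/def2-TZVP//B3LYP-D3(BJ)/def2-SVP in the gas phase. The blind forecast of 8.0 kcal/mol for the reaction energy in electronic energy between the separate, relaxed molecules of the two sides at ωB97M-V/def2-TZVP//B3LYP-D3(BJ)/def2-SVP in the gas phase lies 16.8 kcal/mol under the calculated value.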